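Which bonds have to be made and broken in `O=[C:5]1[C@@H:11]2[CH:6]=[CH:3][C@:1](C(F)(F)F)([O:4]1)[CH:2]=[C:7]2C(F)(F)F>>O=[C:5]=[O:4].FC(F)(F)[c:1]1[cH:3][cH:6][cH:11][c:7](C(F)(F)F)[cH:2]1`? As drawn, from left to right, this step is a retro-Diels-Alder loss of carbon dioxide from the bicyclic adduct of a 2-pyrone and an alkyne. Two bonds break, C11-C5 and C1-O4, and you will find no pair of separate atoms newly joined. What does the reactant look like? It is a bicycle with C1 and C11 as its bridgeheads, and three bridges of two atoms each run between them: C3 and C6, C2 and C7, O4 and C5. The C6-C3 and C7-C2 bonds are drawn double. The third bridge makes the molecule a cyclic ester: C5 carries the carbonyl oxygen and is bonded to C11 and O4, and O4 is bonded to C1. What sits at the reacting atoms? C1 carries a trifluoromethyl group besides O4, C3 and C2, while C11 carries a hydrogen besides C5, C6 and C7. C7 carries the second trifluoromethyl group, and C2, C3 and C6 each carry one hydrogen. Now look at the right-hand side. C5 departs with O4 and the carbonyl oxygen as carbon dioxide, and O4-C5 rises to a double bond. What is new in the other product? The six-membered carbon ring through C1, C3, C6, C11, C7 and C2 is now a benzene ring, where C1 bears a trifluoromethyl group as its one substituent and C11 bears its hydrogen. Counted from the reactant at its lowest located minimum: electronic energies, gas phase, geometries from B3LYP-D3(BJ)/def2-SVP throughout. The barrier of this step: 22.3 kcal/mol at M06-2X/def2-TZVP; 22.0 kcal/mol at ωB97M-V/def2-TZVP; the move, -0.3 kcal/mol. The 357 steps of its class computed alike show -0.4 kcal/mol in the median for that change, eight of ten between -0.7 kcal/mol and -0.1 kcal/mol: this step lies inside that span. For a next step of this class computed alike, add the class's median to its barrier at M06-2X/def2-TZVP and allow 0.3 kcal/mol either way for the barrier at ωB97M-V/def2-TZVP: in the class itself that held for eight of ten or more of the steps. With nothing added this step's barriers at M06-2X/def2-TZVP and at ωB97M-V/def2-TZVP lie 0.3 kcal/mol apart; the class's median added gives a sum of 21.9 kcal/mol, 0.1 kcal/mol away: within the allowance. This step belongs to the 357 steps counted.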